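`FC(F)[C:6]#[N+:8][S-:3].CC(C)(C)[C:5]#[CH:7]>>CC(C)(C)[c:5]1[c:6](C(F)F)[n:8][s:3][cH:7]1`

`C[C:6]#[N+:8][S-:3].CC(C)(C)[C:5]#[CH:7]>>CC(C)(C)[c:5]1[c:6](C)[n:8][s:3][cH:7]1`

The two reactions drawn here belong to one class: read from left to right, each is a 1,3-dipolar cycloaddition of a nitrile sulfide to an alkyne.

The single change between the two structures is the group on C6: a difluoromethyl group in the difluoromethyl member, a methyl group in the methyl member. In each member the nitrile sulfide is a chain of C6, N8 and S3, with a triple bond between C6 and N8, a positive formal charge on N8 and a negative formal charge on S3. The alkyne is the same molecule in both members: a triple bond joins C5, which carries a tert-butyl group, to the terminal C7, which carries a hydrogen. In both members two bonds form, C6-C5 and S3-C7. No pair of bonded atoms comes apart: C6-N8 and C5-C7, each drawn as a triple bond in its reactant, stay in place as ring bonds. The changed group sits directly on C6, an atom of the new bond C6-C5, and the tert-butyl group sits on C5, the other atom of that bond. Each product is a neutral, five-membered isothiazole ring. Its ring runs from S3 through N8, C6, C5 and C7 back to S3. On that ring C6 keeps the group that distinguishes the members, C5 keeps the tert-butyl group, and C7 keeps its hydrogen.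

Both media are asked on one set of geometries, optimised in the gas phase; the two barriers have one kind of zero: the separated molecules; two barriers that lie 1.0 kcal/mol or less apart count as too close to call; the barriers are told in electronic energy, all of them at B3LYP-D3(BJ)/def2-SVP.

The barriers in the gas phase are 5.9 kcal/mol for the difluoromethyl member and 12.2 kcal/mol for the methyl member: the difluoromethyl member has the lower one, by 6.3 kcal/mol.

For the difluoromethyl member the barrier in a conductor-like polarizable continuum model of toluene is 7.4 kcal/mol, for the methyl member it is 14.2 kcal/mol; between the two lies a gap of 6.8 kcal/mol, the difluoromethyl member being the lower.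

From the gas phase to the conductor-like model of toluene the difluoromethyl member's barrier moves by +1.5 kcal/mol and the methyl member's by +2.0 kcal/mol; with its sign, as the methyl member's barrier less the difluoromethyl member's, the gap reads +6.3 kcal/mol and then +6.8 kcal/mol: a move of 0.5 kcal/mol.

Over 312 counted pairs, made of 247 reactions of this class, barriers move by 1.2 kcal/mol in the median, gaps by 0.1 kcal/mol, each taken without its sign; in eight of ten pairs the gap moves by 0.3 kcal/mol at most; where the gap is called in the gas phase, in 99 pairs, the order holds in the conductor-like model of toluene in 91, turns in none and is too close to call in 8; this pair is one of those counted.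

Where a further pair of the class comes in, carry the gap over from the gas phase to the conductor-like model of toluene unchanged and allow 0.3 kcal/mol, which covers eight cases of ten; against a gap's 0.1 kcal/mol, a barrier's own median move is 1.2 kcal/mol: twice as much or more; the 0.3 kcal/mol comes from the spread of the gaps' moves and holds nothing of the error of the continuum model.

This pair's gap moves by 0.5 kcal/mol, beyond the 0.3 kcal/mol that eight of ten keep; the difluoromethyl member has the lower barrier in the gas phase and in the conductor-like model of toluene alike: the order holds.

How often such an estimate holds was counted on some computed cases of the class; for further cases it may hold less often.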